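Notes to self. The ring of reacting atoms at the saddle point of `O[CH:4]=[O:8].C[C:5](C)=[CH:6]N>>C[C:5]1(C)[O:8][C@H:4](O)[C@@H:6]1N` has four members: C4, O8, C5 and C6. Now the drawing. On the left, C4 is the carbon of formic acid: it carries a hydroxyl group and a double bond to O8. In the other molecule, C5 carries two methyl groups, C6 carries the amino group and a hydrogen, and a double bond joins C5 and C6. On the right, C4 still has its hydroxyl group, C6 still has its amino group, and C5 still carries both methyl groups. Reading across: C6-C4 forms, C5-O8 forms, C5-C6 drops to a single bond and C4-O8 drops to a single bond.

The saddle point and the minima on both sides were optimised at B3LYP-D3(BJ)/def2-SVP in the gas phase. Every other level below is a single point on those geometries. How high is this saddle point at the geometry's own level? What does the dispersion term do to that barrier? And how far does the number differ at each other level, on the same structures?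

As the convention for these notes, barriers are counted from the separated molecules; unless something else is named they are given in electronic energy, in the gas phase, at B3LYP-D3(BJ)/def2-SVP. The calculation gives the step a 52.5 kcal/mol barrier in electronic energy above the separated molecules at B3LYP-D3(BJ)/def2-SVP in the gas phase.

Next, the dispersion term comes off and the basis set stays. That single point carries a 58.4 kcal/mol barrier in electronic energy above the separated molecules at B3LYP/def2-SVP//B3LYP-D3(BJ)/def2-SVP in the gas phase. At B3LYP-D3(BJ)/def2-SVP, in electronic energy, the D3(BJ) dispersion term lowers the barrier, counted from the separated molecules, by 5.9 kcal/mol.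

Two single points remain, both on the saddle point and minima from above. One of them assigns the step a 54.0 kcal/mol barrier in electronic energy above the separated molecules at M06-2X/def2-TZVP//B3LYP-D3(BJ)/def2-SVP in the gas phase. Set against B3LYP-D3(BJ)/def2-SVP, M06-2X/def2-TZVP//B3LYP-D3(BJ)/def2-SVP raises the barrier, counted from the separated molecules, by 1.5 kcal/mol, both in electronic energy in the gas phase.

The other, again on those same geometries, leaves the step with a 51.8 kcal/mol barrier in electronic energy above the separated molecules at ωB97M-V/def2-TZVP//B3LYP-D3(BJ)/def2-SVP in the gas phase. Set against B3LYP-D3(BJ)/def2-SVP, ωB97M-V/def2-TZVP//B3LYP-D3(BJ)/def2-SVP moves the barrier, counted from the separated molecules, by 0.6 kcal/mol, which counts as about the same, both in electronic energy in the gas phase.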